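The isopropyl member is drawn as `CC(C)/[CH:5]=[S+:8]/[O-:1].FC(F)(F)[C:4]#[CH:3]>>CC(C)[C@H:5]1[S:8][O:1][C:4](C(F)(F)F)=[CH:3]1`, and the dimethoxymethyl member as `COC(OC)/[CH:5]=[S+:8]/[O-:1].FC(F)(F)[C:4]#[CH:3]>>COC(OC)[C@H:5]1[S:8][O:1][C:4](C(F)(F)F)=[CH:3]1`. The two reactions shown share their class: either one, taken from left to right as drawn, is a 1,3-dipolar cycloaddition of a sulfine (a thiocarbonyl oxide) to an alkyne.

A single group separates the isopropyl member from the dimethoxymethyl member: an isopropyl group in the one, a dimethoxymethyl group in the other. In both members the left-hand side holds two separate molecules. One is the sulfine, a chain of C5, S8 and O1 with C5 doubly bonded to S8, a positive formal charge on S8 and a negative formal charge on O1. The other is the alkyne, with C3 triply bonded to C4, a hydrogen on C3 and a trifluoromethyl group on C4. The right-hand side holds one molecule, a five-membered ring of C5, S8, O1, C4 and C3 that carries no formal charges. Two bonds are new there: C5-C3 forms, and O1-C4 forms. C5-S8 drops to a single bond, and C3-C4 drops to a double bond. The group that differs is bonded directly to C5, an atom whose bonds change, on the left-hand side and on the right-hand side.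

Which member has the lower, that is the more negative, reaction energy is said only for differences above 1.0 kcal/mol; one definition serves both members: right-hand side less left-hand side, taken between the separate, relaxed molecules of the two sides; neither the kind of energy nor the medium changes: each number is an electronic reaction energy in the gas phase; the structures of reactants and products were optimised once, at B3LYP-D3(BJ)/def2-SVP, and both levels use them. For the reaction energy at B3LYP-D3(BJ)/def2-SVP the calculation returns -70.5 kcal/mol for the isopropyl member and -73.4 kcal/mol for the dimethoxymethyl member: the dimethoxymethyl member is lower in reaction energy by 2.9 kcal/mol. At ωB97M-V/def2-TZVP the reaction energy of the isopropyl member is -57.6 kcal/mol and that of the dimethoxymethyl member -60.4 kcal/mol; the two differ by 2.8 kcal/mol, with the dimethoxymethyl member the lower. The difference, the dimethoxymethyl member's reaction energy less the isopropyl member's, is itself a reaction energy: that of a formal exchange, the dimethoxymethyl member's reaction run forwards and the isopropyl member's run backwards. Between B3LYP-D3(BJ)/def2-SVP and ωB97M-V/def2-TZVP the shifts in reaction energy are +12.9 kcal/mol for the isopropyl member, +13.0 kcal/mol for the dimethoxymethyl member; the difference was -2.9 kcal/mol and becomes -2.8 kcal/mol: a change of 0.1 kcal/mol. The count for this class covers 566 pairs built from 461 reactions: this change of level shifts a reaction energy by 11.6 kcal/mol and the difference within a pair by 0.6 kcal/mol, median sizes; in eight pairs out of ten the difference changes by at most 1.8 kcal/mol; ranking is possible at B3LYP-D3(BJ)/def2-SVP for 435 pairs: at ωB97M-V/def2-TZVP the ranking comes out the same in 374, opposite in none, too close to call in 61; this pair was itself counted. For one more pair from the class, take the difference at ωB97M-V/def2-TZVP to be its value at B3LYP-D3(BJ)/def2-SVP: within 1.8 kcal/mol of that value eight times out of ten; of the 435 ranked pairs the ranking survives in 374; for a single reaction energy the median shift is 11.6 kcal/mol, two times the difference's 0.6 kcal/mol or more; the 1.8 kcal/mol reflects how the differences scatter, not how accurate either level is. This pair: a change of 0.1 kcal/mol in the difference, within the 1.8 kcal/mol that covers eight pairs in ten; and the dimethoxymethyl member keeps the lower reaction energy from B3LYP-D3(BJ)/def2-SVP to ωB97M-V/def2-TZVP.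

How often such an estimate holds was counted on some computed cases of the class; for further cases it may hold less often.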